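`C=[N:5][C:1](C)(N(C)C)[NH:7][CH3:9]`

Which of C9-N5, N7-C9 and C1-N5 has to be made, and which have to be broken, in `C=[N:5][C:1](C)(N(C)C)[NH:7][CH3:9]>>C=[N:5][CH3:9].[H]/[N:7]=[C:1](\C)N(C)C`? The class of this step gathers steps that start from one molecule, drawn from a public data set and recomputed alike, in each of which, as here, a carbon-nitrogen bond forms, two carbon-nitrogen bonds break and a carbon-nitrogen single bond becomes a double bond. Of a structure only the changing bonds, and which of them have an atom in common, decide on membership; 10 non-hydrogen atoms is the largest member's size.

What do you have at the start? You have one open-chain molecule built round C1, a saturated carbon with four neighbours: a methyl group, a dimethylamino group, N5 and N7. Are there charges to track? None is drawn on any atom. Now look at the two nitrogens that react. N5 carries a double bond to a methylene carbon and a single bond to C1. N7 carries one hydrogen, the methyl carbon C9 and its bond to C1. Which bond is new? C9-N5 forms, joining that methyl carbon to the nitrogen on the other side of C1. Which bonds are lost? N7-C9 breaks and C1-N5 breaks, and one molecule comes apart into two. Meanwhile C1-N7 rises to a double bond. At the saddle point the reacting atoms C1, N5, C9 and N7 form a ring of four atoms. What is new in the products? N5 now bears C9 beside its methylene end, and N7, double-bonded to C1, has its hydrogen as its sole substituent.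

Both barriers are electronic energies in the gas phase, counted from the minimum at the reactant end of the path, on geometries from B3LYP-D3(BJ)/def2-SVP. -1.5 kcal/mol: by so much this step's barrier moves from M06-2X/def2-TZVP, 83.8 kcal/mol, to ωB97M-V/def2-TZVP, 82.3 kcal/mol. That move has a median of -1.2 kcal/mol in its class (162 steps computed alike) and runs from -1.9 kcal/mol to -0.5 kcal/mol in eight of ten: this step lies inside that span. For a next step of this class computed alike, add the class's median to its barrier at M06-2X/def2-TZVP and allow 0.7 kcal/mol either way for the barrier at ωB97M-V/def2-TZVP: eight of ten or more of the counted steps lay inside. With nothing added this step's barriers at M06-2X/def2-TZVP and at ωB97M-V/def2-TZVP lie 1.5 kcal/mol apart; the sum with the median, 82.6 kcal/mol, is 0.3 kcal/mol off, within the allowance. This step is one of the 162 steps counted.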